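In `[CH:7]#[CH:1].C1COC([S:9][OH:8])O1>>C1COC([S@:9]([CH:1]=[CH2:7])=[O:8])O1`, ethyne brings C7 and C1, joined by a triple bond and each bearing one hydrogen, and the sulfenic acid brings S9, which bears the hydroxyl oxygen O8 and a ring carbon. That carbon lies between the two oxygens of a five-membered dioxolane ring, whose remaining two carbons are methylene groups. The step drawn here, read from left to right, is a syn addition of a sulfenic acid to an alkyne over five centres, giving the vinyl sulfoxide. The hydroxyl hydrogen H8 passes from O8 to C7: the O8-H8 bond breaks and the C7-H8 bond forms. In the same step the C1-S9 bond forms, joining sulfur to the other alkyne carbon. The C7-C1 bond, triple in ethyne, is double in the product `[CH2:7]=[CH:1][S@:9](=[O:8])C1OCCO1`, a vinyl group on S9 in which C7 bears two hydrogens and C1 bears one hydrogen and S9. The sulfur-oxygen bond, drawn single in the acid, is drawn double there, and S9 is drawn as a stereocentre. Gas phase, electronic energies, barriers from the separated molecules; the geometries come from B3LYP-D3(BJ)/def2-SVP. From B3LYP-D3(BJ)/def2-SVP to B3LYP-D3(BJ)/def2-TZVP this step's barrier goes from 8.9 kcal/mol to 10.2 kcal/mol: by +1.3 kcal/mol. Computed alike, 338 steps of its class show a median move of +1.7 kcal/mol; between +1.2 kcal/mol and +2.8 kcal/mol fall eight of ten moves: this step lies inside that span. An estimate for a next step of the class computed alike: its barrier at B3LYP-D3(BJ)/def2-SVP and the class's median on top, 1.1 kcal/mol either way, for the barrier at B3LYP-D3(BJ)/def2-TZVP; eight of ten or more of the counted steps bear that out. This step's own barriers, 8.9 kcal/mol at B3LYP-D3(BJ)/def2-SVP and 10.2 kcal/mol at B3LYP-D3(BJ)/def2-TZVP, differ by 1.3 kcal/mol; the sum with the median, 10.6 kcal/mol, is 0.4 kcal/mol off, within the allowance. The 338 steps counted include this step.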